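`C[C:5](C)([S@@+:7](c1ccc(C#N)cc1)[CH2-:8])[CH3:4]>>N#Cc1ccc([S:7][CH3:8])cc1.C[C:5](C)=[CH2:4]`

`C[C:5](C)([S@@+:7](c1cccc(Cl)c1)[CH2-:8])[CH3:4]>>Clc1cccc([S:7][CH3:8])c1.C[C:5](C)=[CH2:4]`

The pair shown is made of two reactions of a single class: each time, from left to right as drawn, an alpha',beta elimination of a free sulfonium ylide over five centres, the ylide carbon taking the beta hydrogen, giving an alkene and a sulfide.

The 4-cyanophenyl member and the 3-chlorophenyl member share one plan on the left-hand side: a single ylide molecule in which S7 carries a positive charge and is bonded to three carbons. These are C5 of a tert-butyl group, the negatively charged methylene carbon C8, and a carbon of a benzene ring. One of the three methyl groups on C5 is labelled: its carbon is C4, and H4 is one of its hydrogens. Each right-hand side holds two neutral molecules. One is the alkene, with a double bond between C4 and C5 and two methyl groups on C5. The other is an aryl methyl sulfide, in which S7 is bonded to the ring and to C8, and C8 bears three hydrogens. In both members the right-hand side has one new bond, H4-C8. Two bonds are gone, H4-C4 and C5-S7. C4-C5 rises to a double bond. The one group that differs is the aryl group on S7, on both sides of the reaction: S7 is an atom that loses its bond to C5, and the ring is bonded directly to it. In the 4-cyanophenyl member the ring has a cyano group para to that S7 link; in the 3-chlorophenyl member it has a chlorine meta to it, and neither of these two substituents stands on or next to an atom whose bonds change.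

Either member's reaction energy is a difference between the separate, relaxed molecules of the two sides: right-hand side less left-hand side; only the medium changes; the reaction energies stay electronic and at B3LYP-D3(BJ)/def2-SVP; lower means further towards the negative; at 1.0 kcal/mol or less apart, two reaction energies are too close to call; reactants and products keep their gas-phase structures, and the solvent model is applied to these in a single-point calculation. The 4-cyanophenyl member's reaction energy in the gas phase amounts to -34.2 kcal/mol, the 3-chlorophenyl member's to -33.3 kcal/mol: a difference of 0.9 kcal/mol, too close to call. In a conductor-like polarizable continuum model of toluene the 4-cyanophenyl member shows a reaction energy of -34.7 kcal/mol, the 3-chlorophenyl member one of -33.5 kcal/mol: a difference of 1.2 kcal/mol, and the 4-cyanophenyl member lies lower. Run the 3-chlorophenyl member's reaction forwards and the 4-cyanophenyl member's backwards, on paper: the energy of that exchange is the 3-chlorophenyl member's reaction energy less the 4-cyanophenyl member's. From the gas phase to the conductor-like model of toluene, -0.5 kcal/mol is the shift of the 4-cyanophenyl member's reaction energy and -0.2 kcal/mol that of the 3-chlorophenyl member's: the difference goes from +0.9 kcal/mol to +1.2 kcal/mol, a change of 0.3 kcal/mol. For this class the count runs over 45 pairs, which draw on 38 reactions: this change of medium shifts a reaction energy by 0.5 kcal/mol and the difference within a pair by 0.2 kcal/mol, median sizes; in eight pairs out of ten the difference changes by at most 0.5 kcal/mol; a lower member can be named in the gas phase in 33 pairs: in the conductor-like model of toluene the same member is lower in 32, the other in none, and the call is too close in 1; this pair is one of the pairs counted for the class. If a pair is a new one of this class, no correction is applied: the difference in the gas phase is taken over in the conductor-like model of toluene, and eight times out of ten that misses by 0.5 kcal/mol or less; in 32 of the 33 ranked pairs the lower member stays the same; for a single reaction energy the median shift is 0.5 kcal/mol: at least twice a difference's 0.2 kcal/mol; what is measured is the change of medium, not the error of the continuum model. Carried over unchanged, this pair's difference would be off by 0.3 kcal/mol, within the 0.5 kcal/mol allowed; no ranking can be given in the gas phase; in the conductor-like model of toluene the 4-cyanophenyl member is the lower.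

How often such an estimate holds was counted on some computed cases of the class; for further cases it may hold less often.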